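Notes on this step, starting from the drawing: `CCC[C:9](=[O:1])[CH:3]=[C:10]=[O:2].FC(F)(F)[CH:5]=[O:6]>>CCC[C:9]1=[CH:3][C:10](=[O:2])[O:6][C@@H:5](C(F)(F)F)[O:1]1`. On the ketene, C9 carries the propyl chain and the carbonyl oxygen O1. Next to it sits C3, a carbon with one hydrogen, and then comes C10, the central ketene carbon with O2 on it. On the aldehyde, C5 carries the trifluoromethyl group and a hydrogen and is double-bonded to O6.

The step drawn here, read from left to right, is a [4+2] cycloaddition of an alpha-oxoketene with a carbonyl compound to a 1,3-dioxin-4-one.

Reading the two sides, O1-C5 and C10-O6 are the two bonds that form. The drawn product has a six-membered ring. C5-O6 drops to a single bond, O1-C9 drops to a single bond, C3-C10 drops to a single bond, and C9-C3 rises to a double bond.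

The forecaster reasoned that the central ketene carbon C10 would be strongly electrophilic and that O6 would be the natural nucleophilic site. It expected the new bond to C10 to grow first and O1-C5 to lag behind. The forecaster reasoned that the step was an addition only and that the path should pass through a single transition state. The forecaster thought that both bonds would shorten in the same stage, and it expected no separate intermediate. The ketene carbon should readily accept an oxygen lone pair. The trifluoromethyl group should lower the cost of the second bond. The barrier above the complex should then be easy to cross. The transition state should lie early, with both new bonds still long.

Now the path itself. What follows is electronic energy at B3LYP-D3(BJ)/def2-SVP in the gas phase wherever nothing else is named, with each barrier counted from the complex of the two partners. The charges are IAO charges and the bond orders are of Wiberg's kind, in the IAO basis.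

Where does the transition state lie? The transition state comes at 45% of the stretch of the path in which the bonds change. The atoms to watch are O1 and C5, then C10 and O6. 45% into the stretch of the path in which the bonds change, the electronic energy at B3LYP-D3(BJ)/def2-SVP in the gas phase stands at 3.2 kcal/mol above the complex of the two partners; O1-C5 is 1.99 Å long (bond order 0.28), C10-O6 is 2.17 Å long (0.16).

How high is the barrier? The calculation finds a 6.7 kcal/mol barrier in electronic energy above the complex of the two partners at ωB97M-V/def2-TZVP//B3LYP-D3(BJ)/def2-SVP in the gas phase. The path's own profile carries a 3.2 kcal/mol barrier in electronic energy above the complex of the two partners at B3LYP-D3(BJ)/def2-SVP in the gas phase. The blind forecast of 10.0 kcal/mol for the barrier in electronic energy above the complex of the two partners at B3LYP-D3(BJ)/def2-SVP in the gas phase was 6.8 kcal/mol too high.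

Now the position of the saddle. The blind forecast that the transition state would be early holds: judged by how far the bond changes have come at the transition state, 22% on average (under 40% early, over 60% late), the transition state is early; the per cent of the stretch says where it lies on the way, which is another measure. On the shape of the path, the blind forecast that the path would run in one stage does not hold: the path runs in two stages through a single transition state, with no minimum between them.

Do the bonds change together or one after the other? The forecast that C10-O6 would change before O1-C5 along the path has the numbers leaning against it: at the transition state they put O1-C5 ahead, though not by enough on every measure for a firm call.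

Back to O1-C5 and C10-O6. 98% into the stretch of the path in which the bonds change, the electronic energy at B3LYP-D3(BJ)/def2-SVP in the gas phase stands at 21.7 kcal/mol below the complex of the two partners; O1-C5 is 1.46 Å long (bond order 0.89), C10-O6 is 1.46 Å long (0.86). The point at 98% of that stretch is not the path's end: its energy stands 5.3 kcal/mol above the minimum at the product end of the path. For the step the calculation gives a -27.0 kcal/mol reaction energy in electronic energy between the minima at the two ends of the path at B3LYP-D3(BJ)/def2-SVP in the gas phase.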